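The bonds to be broken in `N#Cc1cccc(-[n:4]2[n:8][n:5][c:3](-c3ccccc3)[n:6]2)c1>>N#Cc1cccc([N-:4][N+:6]#[C:3]c2ccccc2)c1.[N:8]#[N:5]` are C3-N5 and N4-N8, and no pair of atoms that is apart in the reactant becomes bonded. Two further bonds, C3-N6 and N8-N5, stay in place and change their order. The reactant is a tetrazole, a five-membered ring of four nitrogen atoms and one carbon atom. Going round the ring from the substituted nitrogen gives N4, N8, N5, C3, N6 and back to N4. N4 carries a benzene ring with a cyano group meta to it, C3 carries a phenyl group, and N8, N5 and N6 bear no substituent. Cutting C3-N5 and N4-N8 divides the ring into two fragments. One is the pair N8 and N5, which holds neither aryl group and leaves as dinitrogen. The other is the chain N4, N6, C3, which holds both aryl groups and stays as one open molecule, a nitrile imine. The valences can be traced neighbour by neighbour. N8 and N5 each lose one ring neighbour and keep each other, and the product draws them with a triple bond. C3 keeps the phenyl group and N6, and C3-N6 is drawn as a triple bond in the product. N6 keeps C3 and N4 and carries a formal positive charge. N4 keeps its aryl group and N6 and carries a formal negative charge. The reactant is drawn with no formal charges, and the open product has both on adjacent atoms of one chain, with a net charge of zero. C3-N5 and N4-N8 break in the same step, so one saddle point separates the reactant end of the path from the two products. How high does that saddle point stand?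

Each number in a solvent rests on single points at the gas-phase geometries, in electronic energy at B3LYP-D3(BJ)/def2-SVP, and is set against the gas phase; the barrier is counted from the minimum at the reactant end of the path; up to 0.5 kcal/mol counts as about the same. For this loss of dinitrogen from the ring, the calculation finds a barrier of 36.8 kcal/mol in the gas phase. The conductor-like model raises the barrier by 1.5 kcal/mol in acetonitrile and raises it by 0.9 kcal/mol in toluene. The phenyl group on C3 and the aryl group on N4 stay attached throughout the step. SMD raises the barrier by 2.7 kcal/mol in acetonitrile and raises it by 1.7 kcal/mol in toluene. Between the conductor-like model and SMD the barrier differs most for acetonitrile: by 1.2 kcal/mol, SMD's being the higher. By charge is meant the IAO charge. The labelled atoms are N4, N8, N5, C3 and N6 of the ring as drawn; C3-N5 and N4-N8 break at them, and C3-N6 and N8-N5 are drawn as triple bonds in the products. Signs aside, the labelled atoms bear 0.50 e less charge at the transition state than at the reactant end of the path. In every 100 steps computed alike whose labelled atoms bear over 0.10 e less charge, signs aside, at the transition state, acetonitrile in the conductor-like model lowers the barrier in 31, raises it in 34 and leaves it about the same in 35: this step belongs to the 34 with the higher barrier; in SMD acetonitrile raises this step's barrier.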